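Let us begin with what the drawing gives us. On the left of the arrow we write `CCC[C:8]#[N+:6][CH2-:7]` and `CN(C)[C:9]#[N:2]`. One of them has a propyl chain on C8, and C8 is triple-bonded to N6, which carries the formal positive charge. N6 also holds C7, a methylene end with the formal negative charge. The other has a dimethylamino group on C9, and C9 is triple-bonded to N2, a terminal nitrogen with no group on it. On the right of the arrow we write `CCC[C:8]1=[N:6][CH2:7][N:2]=[C:9]1N(C)C`.

As drawn, from left to right, this step is a 1,3-dipolar cycloaddition of a nitrile ylide to a cyano group.

Let us read the labels across the arrow. Two bonds form, C8-C9 and C7-N2. The three atoms C8, N6 and C7 make a chain, and the two atoms C9 and N2 bridge its ends, so a ring closes. The product as drawn holds a five-membered ring. C9-N2 and C8-N6 are each drawn triple on the left and double on the right. The propyl chain stays on C8 and the dimethylamino group stays on C9, so these two groups end up on neighbouring ring atoms. C7 stands between N6 and N2 on the right, and the formal charges of the left side have disappeared from the drawing.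

Three things are open on our board: the place of the transition state, its height and its character. We fix our terms as we start along the path: energies are given in electronic energy at B3LYP-D3(BJ)/def2-SVP in the gas phase and a barrier is counted from the complex of the two partners, unless something else is named, and bond orders are Wiberg bond orders in the IAO basis.

Where does the transition state lie? The transition state is reached at 34% of the stretch of the path in which the bonds change. Let us put a finger on C8 and C9, and on C7 and N2, at that place. 34% of the way along the stretch of the path in which the bonds change, the electronic energy at B3LYP-D3(BJ)/def2-SVP in the gas phase lies 13.8 kcal/mol above the complex of the two partners; C8-C9 measures 2.39 Å (bond order 0.24), C7-N2 measures 2.34 Å (0.21).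

How high is the barrier? The calculation gives a barrier of 13.8 kcal/mol above the complex of the two partners, in electronic energy at B3LYP-D3(BJ)/def2-SVP in the gas phase. Beside it we write a barrier of 13.6 kcal/mol above the complex of the two partners, in electronic energy at ωB97M-V/def2-TZVP//B3LYP-D3(BJ)/def2-SVP in the gas phase.

Is this transition state early or late? Early or late is judged here by the bond orders: on average the two forming bonds have come 22% of their way at the transition state (early under 40%, late over 60%), which makes it early; the place on the way, in per cent of the stretch, is a second measure. The path has a single stage.

We walk on along the stretch and look again at the pairs C8, C9 and C7, N2. 97% of the way along the stretch of the path in which the bonds change, the electronic energy at B3LYP-D3(BJ)/def2-SVP in the gas phase lies 45.0 kcal/mol below the complex of the two partners; C8-C9 measures 1.70 Å (bond order 0.90), C7-N2 measures 1.45 Å (1.02).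

The point at 97% of that stretch is not the path's end: its energy stands 15.7 kcal/mol above the minimum at the product end of the path. The step has a reaction energy of -60.7 kcal/mol between the minima at the two ends of the path, in electronic energy at B3LYP-D3(BJ)/def2-SVP in the gas phase.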